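Which bonds change in the step `COC(OC)[N:3]([CH:6]=[O:4])[Si:5](C)(C)C>>COC(OC)/[N:3]=[CH:6]/[O:4][Si:5](C)(C)C`, and what sits at its reacting atoms?

In the reactant, `COC(OC)[N:3]([CH:6]=[O:4])[Si:5](C)(C)C`, N3 carries three groups: a trimethylsilyl group through Si5, a formyl group through C6, and a dimethoxymethyl group, whose central carbon bears two methoxy groups and one hydrogen. This molecule is a formamide with no hydrogen on its nitrogen, and its O4 is bonded to C6 alone. The product, `COC(OC)/[N:3]=[CH:6]/[O:4][Si:5](C)(C)C`, is a silyl formimidate: a trimethylsilyl group on O4, and a carbon-nitrogen double bond with the dimethoxymethyl group on its nitrogen end. The step drawn here, read from left to right, is a 1,3-shift of a silyl group from nitrogen to oxygen.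

Si5-O4 is the new bond on the product side, and Si5-N3 is gone. N3-C6 rises to a double bond, and C6-O4 drops to a single bond. In the product, N3 has two neighbours, C6 and the central carbon of the dimethoxymethyl group. O4 also has two neighbours, C6 and Si5, and it stands between the carbon and the silicon. C6 bears one hydrogen, N3 and O4. Si5 bears three methyl groups and O4.

The comparison is of electronic energies in the gas phase; a reaction energy is the difference between the reactant and the product, each at its lowest located minimum; only the level of the energy changes: the geometries are those of B3LYP-D3(BJ)/def2-SVP. This step's reaction energy is 2.5 kcal/mol at B3LYP/def2-SVP and 5.6 kcal/mol at B3LYP-D3(BJ)/def2-SVP: a shift of +3.1 kcal/mol. Over 198 counted steps of this class, the shift has its median at +1.9 kcal/mol; +1.0 kcal/mol to +3.6 kcal/mol holds eight of ten; among those counted, this step lies inside that span. With a further step of this class in hand, the estimate of the reaction energy at B3LYP-D3(BJ)/def2-SVP is the value at B3LYP/def2-SVP plus 1.9 kcal/mol, usually to within 1.7 kcal/mol, that span's farthest reach from its median; what the margin covers is the shift's spread among the counted steps, not the error of either level. This step by the rule: 2.5 kcal/mol plus 1.9 kcal/mol comes to 4.4 kcal/mol, where B3LYP-D3(BJ)/def2-SVP gives 5.6 kcal/mol, 1.2 kcal/mol away, inside the margin.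

How often such an estimate holds was counted on some computed cases of the class; for further cases it may hold less often.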